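We start with what sits on the reacting atoms of `C[C:5](=[O:6])[C:2](C1OCCO1)=[C:8]=[O:1].[CH:3]#[CH:7]>>C[c:5]1[o:6][cH:3][cH:7][c:8](=[O:1])[c:2]1C1OCCO1`. C5 carries a methyl group and the oxygen O6. Its neighbour C2 carries the five-membered acetal ring. C8 is doubly bonded to both C2 and O1. In acetylene, C3 and C7 each carry one hydrogen. Two bonds form, O6-C3 and C8-C7. The product has a six-membered ring.

The step drawn here, read from left to right, is a [4+2] cycloaddition of an alpha-oxoketene with an alkyne to a 4H-pyran-4-one.

The forecaster reasoned that the oxoketene should be an excellent four-atom partner. It thought the frontier orbitals should lie low and the reactive arrangement should already be in place. The forecaster argued that acetylene would offer no donor or acceptor group and no charge-transfer help. It concluded that the barrier should stand above that of an activated alkene and should still be accessible. The forecaster pictured two pi bonds giving way to two new sigma bonds. It expected a delocalized ring to add further stabilization, and it concluded that the reaction energy should be very favourable.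

How high is the climb? Before we count, the level is ωB97M-V/def2-TZVP//B3LYP-D3(BJ)/def2-SVP in the gas phase and the energies are given in electronic energy, unless something else is named; a barrier is counted from the separated molecules. At the saddle point the calculation gives a 23.7 kcal/mol barrier in electronic energy above the separated molecules at ωB97M-V/def2-TZVP//B3LYP-D3(BJ)/def2-SVP in the gas phase. The blind forecast of 27.0 kcal/mol for the barrier in electronic energy above the separated molecules at ωB97M-V/def2-TZVP//B3LYP-D3(BJ)/def2-SVP in the gas phase was 3.3 kcal/mol too high.

Now we walk through the kinds of energy. Our first stop is a 24.9 kcal/mol barrier in electronic energy with zero-point energy above the separated molecules at ωB97M-V/def2-TZVP//B3LYP-D3(BJ)/def2-SVP in the gas phase. Next on the board we write a 23.9 kcal/mol barrier in enthalpy above the separated molecules at ωB97M-V/def2-TZVP//B3LYP-D3(BJ)/def2-SVP in the gas phase. Then comes a 35.4 kcal/mol barrier in free energy (harmonic, 1 atm) above the separated molecules at ωB97M-V/def2-TZVP//B3LYP-D3(BJ)/def2-SVP in the gas phase.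

The treatment of low modes after Grimme gives each vibration an entropy between that of a harmonic oscillator and that of a free rotor, closer to the rotor the softer the vibration, while zero-point energy and enthalpy stay harmonic. That treatment brings us to a 35.5 kcal/mol barrier in free energy (low modes after Grimme, 1 atm) above the separated molecules at ωB97M-V/def2-TZVP//B3LYP-D3(BJ)/def2-SVP in the gas phase. Turning to the standard state, we write a 33.5 kcal/mol barrier in free energy (harmonic, 1 M) above the separated molecules at ωB97M-V/def2-TZVP//B3LYP-D3(BJ)/def2-SVP in the gas phase. With both choices in place, we have a 33.6 kcal/mol barrier in free energy (low modes after Grimme, 1 M) above the separated molecules at ωB97M-V/def2-TZVP//B3LYP-D3(BJ)/def2-SVP in the gas phase.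

Let us turn to the level of theory. Keeping the structures of the saddle point and of the minima on both sides as B3LYP-D3(BJ)/def2-SVP gave them, the barrier in electronic energy above the separated molecules in the gas phase is 16.1 kcal/mol at B3LYP-D3(BJ)/def2-SVP, 19.7 kcal/mol at B3LYP/6-31G(d), 18.0 kcal/mol at PBE0-D3(BJ)/def2-TZVP and 23.7 kcal/mol at ωB97M-V/def2-TZVP. We take two of these levels in turn. Set against B3LYP-D3(BJ)/def2-SVP, B3LYP/6-31G(d)//B3LYP-D3(BJ)/def2-SVP raises the barrier, counted from the separated molecules, by 3.6 kcal/mol, both in electronic energy in the gas phase. Set against B3LYP-D3(BJ)/def2-SVP, PBE0-D3(BJ)/def2-TZVP//B3LYP-D3(BJ)/def2-SVP raises the barrier, counted from the separated molecules, by 1.9 kcal/mol, both in electronic energy in the gas phase.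

Last come the solvent models, in two pairs. Going from the gas phase to a conductor-like polarizable continuum model of acetonitrile at B3LYP-D3(BJ)/def2-SVP, in electronic energy, raises the barrier, counted from the separated molecules, by 3.1 kcal/mol. In the same pair, going from the gas phase to the SMD (solvation model based on density) continuum model of acetonitrile at B3LYP-D3(BJ)/def2-SVP, in electronic energy, raises the barrier, counted from the separated molecules, by 2.8 kcal/mol. The second pair opens here: going from the gas phase to a conductor-like polarizable continuum model of toluene at B3LYP-D3(BJ)/def2-SVP, in electronic energy, raises the barrier, counted from the separated molecules, by 1.7 kcal/mol. Beside it, going from the gas phase to the SMD (solvation model based on density) continuum model of toluene at B3LYP-D3(BJ)/def2-SVP, in electronic energy, raises the barrier, counted from the separated molecules, by 1.5 kcal/mol.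

Now we look at where the step leads. We find a reaction energy in electronic energy between the minima at the two ends of the path at B3LYP-D3(BJ)/def2-SVP in the gas phase that comes to -58.2 kcal/mol. We also have a reaction energy in electronic energy between the minima at the two ends of the path at ωB97M-V/def2-TZVP//B3LYP-D3(BJ)/def2-SVP in the gas phase that comes to -52.3 kcal/mol. We reach a reaction energy in electronic energy between the separate, relaxed molecules of the two sides at ωB97M-V/def2-TZVP//B3LYP-D3(BJ)/def2-SVP in the gas phase that comes to -58.0 kcal/mol. The blind forecast of -56.0 kcal/mol for the reaction energy in electronic energy between the separate, relaxed molecules of the two sides at ωB97M-V/def2-TZVP//B3LYP-D3(BJ)/def2-SVP in the gas phase was 2.0 kcal/mol too high, which counts as a hit.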